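Notes to self on a blind forecast and how it compares with the calculation. What the forecaster could see: the two drawn structures, the list of bonds that change, the level and the medium. What it had no access to: any number of the calculation.

The structures first. The reactant is `[H]/[N:9]=[C:7](\C)C(N)C[CH:1]=O`, an open chain with an imine at one side and an aldehyde at the other. The product is `C[CH:7]1C(N)C[C:1](=O)[NH:9]1`, a ring of five atoms. Between the two pictures, N9-C1 forms, which closes that ring. C1-H1 breaks and C7-H1 forms, so the aldehyde hydrogen sits on the former imine carbon in the product. C7-N9 drops to a single bond. The reacting atoms C1, H1, C7 and N9 make a ring of four atoms at the saddle point.

Now the forecast. The forecaster pictured H1 leaving C1 as a hydride for C7 while N9 attacks C1 in the same motion. It reasoned that a hydride shift inside a four-membered arrangement should be costly, because the small ring could not supply the near-linear geometry that such a transfer would want. The forecaster thought that the methyl group on C7 and the neighbouring amino group would help somewhat. It reasoned that the lone pair on N9 and the favourable geometry of a five-membered ring would keep the barrier from going higher than its guess. For the geometry, the forecaster expected H1 to sit roughly between the two carbons, and it expected the nitrogen-carbon bond to be partly made and somewhat stretched against its final length. On position, the forecaster reasoned that a product much more stable than the reactant would pull the transition state one direction, and that the intrinsic lateness of hydride transfer would pull it the other, so it guessed a central one.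

Next, geometry from the calculation. The saddle point shows lengths of 1.62 Å for C7-H1 and 1.73 Å for N9-C1 and 1.38 Å for C1-H1 at the transition state. For what comes after the lengths, a convention is needed: charges are IAO charges and bond orders are Wiberg bond orders in the IAO basis, at B3LYP-D3(BJ)/def2-SVP on the data set's geometries. On the two new bonds: the bond order of C7-H1 at the transition state, 0.28, is smaller than that of N9-C1, 0.60. The calculation also gives a C1-H1 bond order of 0.49 at the transition state, and the imine bond has a C7-N9 bond order of 1.29. On how far each has changed: C7-H1 stands at 30% of its change in bond order, and N9-C1 stands at 48% of its change in bond order. For the third bond, C1-H1 stands at 46% of its change in bond order. On the pair at C1: at the transition state, N9-C1 and C1-H1 are about equally far along. As an average, the three forming and breaking bonds have made 41% of their change in bond order on average at the transition state. The hydrogen in the four-atom ring carries -0.05 e on H1, beside 0.37 e on C1.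

Energies. The convention: what follows is electronic energy at B3LYP-D3/TZVP in the gas phase wherever nothing else is named, with each barrier counted from the reactant as the data set optimised it on its own. The saddle point and the energies, at B3LYP-D3/TZVP, come from the RGD1 data set, which assigned the saddle point to this reaction with a trained classifier and reports no path followed from it at a DFT level; ours, on the data set's geometries, are the bond orders and charges, at B3LYP-D3(BJ)/def2-SVP. The calculation gives a 62.8 kcal/mol barrier in electronic energy at B3LYP-D3/TZVP in the gas phase (above the reactant as the data set optimised it on its own). Between the two sides it gives a -25.5 kcal/mol reaction energy in electronic energy at B3LYP-D3/TZVP in the gas phase (between the molecules of the two sides, each as the data set optimised it on its own). For the back reaction it gives an 88.3 kcal/mol reverse barrier in electronic energy at B3LYP-D3/TZVP in the gas phase (above the product as the data set optimised it on its own).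

Verdicts, item by item. On the barrier: the blind forecast of 42.0 kcal/mol for the barrier in electronic energy at B3LYP-D3/TZVP in the gas phase (above the reactant as the data set optimised it on its own) lies 20.8 kcal/mol under the calculated value. On the carbon-hydrogen distance: the blind forecast of 1.45 Å for C7-H1 at the transition state is 0.17 Å shorter than the calculated value. On the ring-closing distance: the forecast of 1.70 Å for N9-C1 is 0.03 Å shorter than the calculated value and counts as a hit. On the position of the saddle point: the blind forecast that the transition state would be central holds: the transition state is central.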